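`Cc1ccc[n:1]c1.C[CH2:9][Cl:5]`

The ring nitrogen N1 of `Cc1ccc[n:1]c1` bears no substituent, and its two neighbours in the six-membered ring are unsubstituted carbons. A methyl group stands on the ring carbon next but one to N1. In `C[CH2:9][Cl:5]`, the methylene carbon C9 carries the chlorine Cl5 and a methyl group. The reaction as drawn is `Cc1ccc[n:1]c1.C[CH2:9][Cl:5]>>Cc1ccc[n+:1]([CH2:9]C)c1.[Cl-:5]`. On the right, N1 bears the ethyl group and a formal positive charge, and Cl5 has left as chloride. N1-C9 forms and C9-Cl5 breaks. The step drawn here, read from left to right, is a Menshutkin-type alkylation of an azine at nitrogen by an alkyl halide.

From the structures one would expect N1 to attack C9 from the back side and to displace Cl5. The forecaster reasoned that the cost of breaking the carbon-chlorine bond at a primary carbon should dominate the barrier, since chloride is a mediocre leaving group. The forecaster argued that a neutral nucleophile should bond strongly only once C9 has become cationic. The forecaster concluded that C9-Cl5 should change before N1-C9, and that the transition state should be late. The forecaster pictured one continuous motion through a single transition state, so the path should run in one stage with no intermediate.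

For the energies that follow, barriers are counted from the complex of the two partners; unless something else is named they are given in electronic energy, in a conductor-like polarizable continuum model of acetonitrile, at B3LYP-D3(BJ)/ma-def2-SVP (with p functions on hydrogen); the geometries were optimised in that medium too. In the same way, by bond order is meant the Wiberg bond order in the IAO basis. The two bonds to follow along the path are N1-C9 and C9-Cl5. At 24% of the stretch of the path in which the bonds change the electronic energy at B3LYP-D3(BJ)/ma-def2-SVP (with p functions on hydrogen) in a conductor-like polarizable continuum model of acetonitrile is 11.9 kcal/mol above the complex of the two partners, with N1-C9 at 2.41 Å (bond order 0.13), C9-Cl5 at 2.16 Å (0.68).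

Where does the transition state lie? The transition state lies at 41% of the stretch of the path in which the bonds change. For this saddle point the calculation gives a barrier in electronic energy above the complex of the two partners at ωB97M-V/def2-TZVP//B3LYP-D3(BJ)/ma-def2-SVP (with p functions on hydrogen) in a conductor-like polarizable continuum model of acetonitrile that comes to 21.5 kcal/mol. Its counterpart on the path itself is a barrier in electronic energy above the complex of the two partners at B3LYP-D3(BJ)/ma-def2-SVP (with p functions on hydrogen) in a conductor-like polarizable continuum model of acetonitrile that comes to 14.5 kcal/mol. The blind forecast of 25.0 kcal/mol for the barrier in electronic energy above the complex of the two partners at B3LYP-D3(BJ)/ma-def2-SVP (with p functions on hydrogen) in a conductor-like polarizable continuum model of acetonitrile was 10.5 kcal/mol too high. As for the place of the saddle point between the two ends, the blind forecast that the transition state would be late does not hold: the two forming and breaking bonds have made 41% of their change in bond order at the transition state, on average: by that measure (under 40% early, over 60% late) it is central; where it lies on the way, in per cent of the stretch, is another measure. The blind forecast that C9-Cl5 would change before N1-C9 along the path has the numbers leaning in its favour: the bond orders put C9-Cl5 ahead, though not by enough on every measure for a firm call. Regarding the shape of the profile, the forecast that the path would run in one stage holds: the path has a single stage.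

Past the saddle point, the atoms to look at are again N1, C9 and Cl5. At 74% of the stretch of the path in which the bonds change the electronic energy at B3LYP-D3(BJ)/ma-def2-SVP (with p functions on hydrogen) in a conductor-like polarizable continuum model of acetonitrile is 5.1 kcal/mol above the complex of the two partners, with N1-C9 at 1.89 Å (bond order 0.66), C9-Cl5 at 2.68 Å (0.12). The point at 74% of that stretch is not the path's end: its energy stands 31.1 kcal/mol above the minimum at the product end of the path. The calculation arrives at a reaction energy of -26.0 kcal/mol in electronic energy between the minima at the two ends of the path at B3LYP-D3(BJ)/ma-def2-SVP (with p functions on hydrogen) in a conductor-like polarizable continuum model of acetonitrile. B3LYP-D3(BJ)/ma-def2-SVP puts this step's reaction energy too low: on the same geometries ωB97M-V/def2-TZVP gives -18.0 kcal/mol.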